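`C[C:3](C)=[N+:1](C1OCCO1)[BH3-:7]`

The bond H7-C3 has to be made and the bond B7-H7 has to be broken in the reaction `C[C:3](C)=[N+:1](C1OCCO1)[BH3-:7]>>C[CH:3](C)[N:1](C1OCCO1)[BH2:7]`. As drawn, from left to right, this step is a hydride shift from boron to carbon in the Lewis adduct of a borane and an imine. The step starts from the Lewis adduct of the borane and the imine, and the B-N bond stays; the saddle point and the path are computed here for that adduct alone, in the gas phase. The reactant, `[BH3-:7][N+:1](=[C:3](C)C)C1OCCO1`, has B7 bonded to N1 and to three hydrogens, one of them H7, and B7 bears the formal negative charge. N1 bears the formal positive charge and has three neighbours: B7, C3 through a double bond, and a ring carbon. That ring carbon belongs to a five-membered ring of three carbons and two oxygens, and it is bonded to both oxygens and to one hydrogen. C3 carries two methyl groups beside N1 and has no hydrogen. In the product, `[BH2:7][N:1]([CH:3](C)C)C1OCCO1`, the former H7 is bonded to C3, which now has four neighbours: the two methyl groups, N1 and the former H7. C3-N1 drops to a single bond. B7 has two hydrogens and N1 as its three neighbours, and neither B7 nor N1 bears a formal charge. Every structure stays as optimised in the gas phase; a solvent model changes the energy alone; every barrier here is an electronic energy at B3LYP-D3(BJ)/def2-SVP; each barrier stands above the reactant at its lowest located minimum. This step has a barrier of 22.5 kcal/mol in the gas phase and one of 23.6 kcal/mol in a conductor-like polarizable continuum model of toluene: the change of medium shifts the barrier by +1.1 kcal/mol. With 108 steps of this class counted, a median shift of +1.4 kcal/mol is found, and a span of +1.0 kcal/mol to +1.8 kcal/mol for eight of ten; this step is one of the counted; it lies within that span. Turning to a further step of this class, its barrier in the gas phase plus 1.4 kcal/mol stands for the one in the conductor-like model of toluene, in most cases within 0.4 kcal/mol, the farthest that the span runs from its median; the margin tells how well the one medium's barrier can stand in for the other's, nothing on the continuum model's accuracy. This step's barrier by the rule is 22.5 kcal/mol plus 1.4 kcal/mol, which is 23.9 kcal/mol; the calculation in the conductor-like model of toluene gives 23.6 kcal/mol, a distance of 0.3 kcal/mol, inside the margin; without the 1.4 kcal/mol of the rule the gap is 1.1 kcal/mol.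

How often such an estimate holds was counted on some computed cases of the class; for further cases it may hold less often.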